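`C[Si](C)(C)[c:8]1[cH:3][cH:5]o[cH:6]1.FC(F)[CH:9]=[O:7]`

Notes to self, starting from the drawing. The trimethylsilyl group sits on C8, right next to C6. The difluoromethyl group sits on C9, the aldehyde carbon, whose oxygen is O7. In the five-membered ring, C5 and C6 are the two carbons bonded to the ring oxygen.

The reaction as drawn: `C[Si](C)(C)[c:8]1[cH:3][cH:5]o[cH:6]1.FC(F)[CH:9]=[O:7]>>C[Si](C)(C)[C:8]1=[CH:3][C@@H:5]2O[C@H:6]1[C@H:9](C(F)F)[O:7]2`.

The step drawn here, read from left to right, is a hetero-Diels-Alder reaction of a diene with a heterodienophile.

Two bonds form: C6-C9 and C5-O7. C8-C3 rises to a double bond. C6-C8 drops to a single bond, C3-C5 drops to a single bond, and C9-O7 drops to a single bond. The saddle point here is the endo one, with difluoromethyl as the reference group, and the reacting atoms form a ring of six atoms.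

The forecaster reasoned that the furan ring would be a reluctant diene, since it would have to give up its ring stabilisation. The forecaster thought that a carbonyl would be a weaker partner than an alkene. The forecaster expected the difluoromethyl group to make C9 very electrophilic, which should help the ring attack it. The forecaster assumed that the trimethylsilyl group would lower the barrier a little. The forecaster concluded that the barrier should stand somewhat below that of a plain furan-alkene case. The forecaster expected the reaction to be only slightly downhill in electronic energy, since a weak carbon-oxygen sigma bond would replace a strong carbonyl pi bond.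

Ground rule for everything below: what follows is electronic energy at ωB97M-V/def2-TZVP on geometries from B3LYP-D3(BJ)/def2-SVP in the gas phase, with each barrier counted from the separated molecules, wherever nothing else is named.

How high is the climb, then? The calculation arrives at a barrier that comes to 16.3 kcal/mol above the separated molecules, in electronic energy at ωB97M-V/def2-TZVP//B3LYP-D3(BJ)/def2-SVP in the gas phase.

The blind forecast of 26.0 kcal/mol for the barrier in electronic energy above the separated molecules at ωB97M-V/def2-TZVP//B3LYP-D3(BJ)/def2-SVP in the gas phase turned out 9.7 kcal/mol too high.

Same saddle point, other kinds of energy. With zero-point energy included, the step has a barrier that comes to 18.5 kcal/mol above the separated molecules, in electronic energy with zero-point energy at ωB97M-V/def2-TZVP//B3LYP-D3(BJ)/def2-SVP in the gas phase. Enthalpy is the next kind, with a barrier that comes to 17.4 kcal/mol above the separated molecules, in enthalpy at ωB97M-V/def2-TZVP//B3LYP-D3(BJ)/def2-SVP in the gas phase.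

The free energy of activation is the difference in Gibbs free energy between the saddle point and the separated molecules, at a given temperature and standard state.

For this step the calculation has a barrier that comes to 33.4 kcal/mol above the separated molecules, in free energy (harmonic, 1 atm) at ωB97M-V/def2-TZVP//B3LYP-D3(BJ)/def2-SVP in the gas phase. Treating the low modes differently leaves a barrier that comes to 33.3 kcal/mol above the separated molecules, in free energy (low modes after Grimme, 1 atm) at ωB97M-V/def2-TZVP//B3LYP-D3(BJ)/def2-SVP in the gas phase. The standard state comes next: the harmonic treatment has a barrier that comes to 31.5 kcal/mol above the separated molecules, in free energy (harmonic, 1 M) at ωB97M-V/def2-TZVP//B3LYP-D3(BJ)/def2-SVP in the gas phase, and the low-mode treatment has a barrier that comes to 31.4 kcal/mol above the separated molecules, in free energy (low modes after Grimme, 1 M) at ωB97M-V/def2-TZVP//B3LYP-D3(BJ)/def2-SVP in the gas phase.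

Turning to the level of theory, one set of structures, the saddle point and the minima on both sides as optimised at B3LYP-D3(BJ)/def2-SVP, gives a barrier in electronic energy above the separated molecules in the gas phase of 12.6 kcal/mol at B3LYP-D3(BJ)/def2-SVP, 18.1 kcal/mol at B3LYP-D3(BJ)/def2-TZVP, 15.2 kcal/mol at M06-2X/6-311+G(d,p) and 16.3 kcal/mol at ωB97M-V/def2-TZVP. Measured against the geometry's own level, in electronic energy in the gas phase, the change from B3LYP-D3(BJ)/def2-SVP to B3LYP-D3(BJ)/def2-TZVP//B3LYP-D3(BJ)/def2-SVP raises the barrier, counted from the separated molecules, by 5.5 kcal/mol. Likewise, in electronic energy in the gas phase, the change from B3LYP-D3(BJ)/def2-SVP to M06-2X/6-311+G(d,p)//B3LYP-D3(BJ)/def2-SVP raises the barrier, counted from the separated molecules, by 2.6 kcal/mol.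

Now where the step leads. The geometry's own level gives a 5.4 kcal/mol reaction energy between the minima at the two ends of the path, in electronic energy at B3LYP-D3(BJ)/def2-SVP in the gas phase. The path closes with a -0.1 kcal/mol reaction energy between the minima at the two ends of the path, in electronic energy at ωB97M-V/def2-TZVP//B3LYP-D3(BJ)/def2-SVP in the gas phase. The separated species show a -5.5 kcal/mol reaction energy between the separate, relaxed molecules of the two sides, in electronic energy at ωB97M-V/def2-TZVP//B3LYP-D3(BJ)/def2-SVP in the gas phase.

The blind forecast of -5.0 kcal/mol for the reaction energy in electronic energy between the separate, relaxed molecules of the two sides at ωB97M-V/def2-TZVP//B3LYP-D3(BJ)/def2-SVP in the gas phase turned out 0.5 kcal/mol too high, which counts as a hit.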